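Which bonds have to be made and broken, atom by atom, in `C=C/[CH:8]=[N+:7](/C)[O-:1].FC(F)(F)[C:9]#[CH:3]>>C=C[C@H:8]1[N:7](C)[O:1][CH:3]=[C:9]1C(F)(F)F`?

Two bonds have to be made, C8-C9 and O1-C3.

As drawn, from left to right, this step is a 1,3-dipolar cycloaddition of a nitrone to an alkyne.

Of the bonds already drawn, C8-N7 drops to a single bond and C9-C3 drops to a double bond; each of these atom pairs stays bonded, and the drawing shows a change of bond type at both. On the left stand two molecules. In the nitrone, C8 bears a hydrogen and a vinyl group, N7 bears a methyl group and holds the positive formal charge, and O1 holds the negative one. The alkyne is a terminal one: C3 bears a hydrogen and is the end that becomes bonded to O1, while C9 bears the trifluoromethyl group and is the end that becomes bonded to C8. On the right stands one neutral molecule, built on a ring of five atoms that runs O1, N7, C8, C9, C3 and back to O1. N7 now has three single bonds, to O1, to C8 and to its methyl carbon. C8 has four different partners, namely its hydrogen, the vinyl group, N7 and C9, and the product is drawn with one configuration at this stereocentre.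

Each reaction energy is taken between the separate, relaxed molecules of the two sides; electronic energies in the gas phase are used throughout; the geometries come from B3LYP-D3(BJ)/def2-SVP and stay the same at both levels.

This step's reaction energy reads -45.1 kcal/mol at B3LYP/def2-SVP and -51.5 kcal/mol at B3LYP-D3(BJ)/def2-SVP, a shift of -6.4 kcal/mol.

In this class, with 416 steps counted, the median shift is -6.9 kcal/mol and eight of ten fall between -8.7 kcal/mol and -5.4 kcal/mol; this step, one of those counted, lies inside that span.

As to a further step of the class, the class's rule gives that step's reaction energy at B3LYP-D3(BJ)/def2-SVP as the one at B3LYP/def2-SVP less 6.9 kcal/mol, allowing 1.8 kcal/mol (how far that span reaches from its median); what the margin covers is the shift's spread among the counted steps, not the error of either level.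

Worked on this step, -45.1 kcal/mol less 6.9 kcal/mol makes -52.0 kcal/mol, against -51.5 kcal/mol at B3LYP-D3(BJ)/def2-SVP; the difference, 0.5 kcal/mol, is inside the margin.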